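Groups at the reacting carbons, read off the drawing: `O=c1o[cH:6][cH:7][cH:5][cH:4]1.CC(C)/[CH:3]=[CH:9]/C>>CC(C)[C@@H:3]1[C@H:4]2C(=O)O[C@H:6]([CH:7]=[CH:5]2)[C@H:9]1C`. The pyrone `O=c1o[cH:6][cH:7][cH:5][cH:4]1` is a six-membered ring of five carbons and one oxygen, and the ring holds an ester group: the carbonyl carbon is bonded to the ring oxygen on one side and to C4 on the other. C4 therefore sits right next to the carbonyl carbon, and C6, at the far end of the carbon stretch, is bonded directly to the ring oxygen. Going round, the carbons run C4, C5, C7, C6, and each of these four bears one hydrogen and no other group. The alkene `CC(C)/[CH:3]=[CH:9]/C` has one hydrogen on each of its two carbons. Beyond that, C3 bears an isopropyl group and C9 a methyl group, and the two groups are drawn trans across the double bond.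

As drawn, from left to right, this step is a Diels-Alder reaction of a 2-pyrone with an alkene.

Now the bonds, atom by atom. Two bonds form: C4-C3 joins the carbon beside the carbonyl to the isopropyl-bearing alkene carbon, and C6-C9 joins the carbon on the ring oxygen to the methyl-bearing alkene carbon. Nothing in the drawing is lost outright. What changes otherwise is the pattern of double bonds. In the pyrone as drawn, the double bonds are C4-C5 and C7-C6, with C5-C7 single between them. C4-C5 drops to a single bond, C7-C6 drops to a single bond, and C5-C7 rises to a double bond. On the alkene side, C3-C9 drops to a single bond.

The product `CC(C)[C@@H:3]1[C@H:4]2C(=O)O[C@H:6]([CH:7]=[CH:5]2)[C@H:9]1C` has a new six-membered carbocycle running C3, C4, C5, C7, C6, C9. The ester group stays intact and now forms a bridge between C4 and C6. C4 carries the carbonyl carbon, C6 carries the ring oxygen, C3 keeps its isopropyl group and C9 its methyl group. The drawing gives a defined configuration at all four of C3, C4, C6 and C9, and the one remaining double bond of the bicycle is C5-C7.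

A bond's progress is the share made of its change in Wiberg bond order from end to end of the path; the energies, electronic, in the gas phase, at B3LYP-D3(BJ)/def2-SVP, count from the complex of the two partners. 24.3 kcal/mol is the barrier, -19.2 kcal/mol the reaction energy. The saddle point in numbers: C4-C3 2.32 Å (bond order 0.34) and C6-C9 2.13 Å (bond order 0.42). On the mean the two forming bonds have come 40% of their way at the saddle point; the 181 steps of its class computed alike show a median of 40%, eight of ten between 37% and 43%: this step lies inside that span. Cut in two at their median reaction energy, -14.4 kcal/mol, these steps stand so: the more downhill half has its saddle points at a median of 40%, the other half at 41%: within a point of each other: in this class the two halves do not part; this step is of the more downhill half. Three classes, computed alike and ordered by their median reaction energies, each with that median and, behind it, the median of how far the bonds have come at its saddle points: a gas-phase four-centre addition of a single alcohol molecule across the two carbons of a ketene, 30 steps: -38.7 kcal/mol, 46%; this step's class, 181 steps: -14.4 kcal/mol, 40%; a four-centre elimination of a hydrogen halide, 60 steps: +14.1 kcal/mol, 50%. A next step of this step's class has 3 points to allow for around the class's median: eight of ten or more of its steps keep within that. B3LYP-D3(BJ)/def2-SVP puts this step's reaction energy too high: on the same geometries ωB97M-V/def2-TZVP gives -26.2 kcal/mol. At ωB97M-V/def2-TZVP the median reaction energy for this step's class would be about -21 kcal/mol in place of -14.4 kcal/mol.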